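Which bonds have to be made and broken in `COc1cccc([C:8]#[N+:5][CH-:6][C:9](C)=[CH2:1])c1>>COc1cccc([C:8]2=[N:5][CH:6]=[C:9](C)[CH2:1]2)c1`?

As drawn, from left to right, this step is a 1,5-electrocyclisation of a C-vinyl nitrile ylide.

What changes between the labelled atoms? C8-C1 forms, and it is the one new bond. C8-N5 drops from a triple to a double bond, C6-C9 rises to a double bond, and C9-C1 drops to a single bond. As drawn, none of these bonds breaks.

What sits at these atoms in the reactant? The reactant is an open chain with C8 at one end and C1 at the other. C8 bears a phenyl ring with a methoxy group meta to C8, and it is triply bonded to N5, which has the positive formal charge. C6 has the negative formal charge and one hydrogen. C9 bears a methyl group, and C1 is a terminal methylene carbon.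

What is new in the product? The C8-C1 bond closes a five-membered ring of C8, N5, C6, C9 and C1, and the formal charges are gone. C1 is now a ring methylene, and C8 is a ring carbon holding the aryl group.

Measured from the reactant at its lowest located minimum, the two barriers share one level, B3LYP-D3(BJ)/def2-SVP in the gas phase, which also gave geometries and harmonic frequencies; in this class one molecule passes through the saddle point. To the electronic barrier is added the change in zero-point energy, the energy that a molecule's vibrations keep even at absolute zero. This step's barrier goes from 12.2 kcal/mol in electronic energy to 11.8 kcal/mol with zero-point energy: by -0.4 kcal/mol. 73 steps counted for the class: a median correction of -0.5 kcal/mol, four in five between -0.6 kcal/mol and -0.3 kcal/mol; this step's correction lies inside that range. On a further step of the class take 0.5 kcal/mol off the electronic barrier and keep a margin of 0.2 kcal/mol: that held in at least four of five counted steps. For this step the median correction gives 11.7 kcal/mol, the computed barrier 11.8 kcal/mol: a gap of 0.1 kcal/mol, inside the margin.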